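Let us put the reactant `[H]/N=[CH:2]\[C@@:3]1(C)[C:6](=O)[N:5]1C` on the board and read what is drawn. We have a three-membered ring made of C3, C6 and N5. C6 carries the carbonyl oxygen, N5 carries a methyl group, and C3 carries a methyl group and the imine carbon C2, whose nitrogen bears a hydrogen. Beside it we draw the product `[H]/N=[CH:2]\[N:5](C)[C:3](C)=[C:6]=O`, an open chain. There C2 sits on N5, and C3 and C6 share a double bond that cumulates with the carbonyl group.

Which bonds have to change between the two drawings? N5-C2 forms. C3-C2 breaks, and N5-C6 breaks as well. C3-C6 rises to a double bond. The bond between C3 and N5 is drawn single on both sides, so the imine carbon is handed from one ring atom to its neighbour. The reacting atoms C2, C3, C6 and N5 form a ring of four at the saddle point.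

What would one say with nothing but these drawings? The forecaster reasoned that a small ring pushes toward opening and that its amide nitrogen should be poorly conjugated, so that the bond from nitrogen to the carbonyl carbon would be weak. The forecaster argued that moving an unsaturated carbon from carbon to nitrogen should be costly, since that carbon would have to bridge both atoms. The forecaster thought that the cumulated product would be a high-energy species, so it expected a high barrier for breaking two bonds at once. The forecaster expected the ring bond to be the further advanced of the two breaking bonds, because loosening it should release the nitrogen lone pair and create demand at the carbonyl carbon. It expected both breaking bonds to be strongly stretched at the saddle point.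

Now the geometry of that saddle point. The calculation gives lengths of 1.61 Å for N5-C2 and 1.76 Å for C3-C2 and 1.50 Å for N5-C6 at the transition state. On the migrating bond: the forecast of 2.05 Å for C3-C2 came out 0.29 Å too long. On the ring bond: the forecast of 2.10 Å for N5-C6 came out 0.60 Å too long.

Lengths alone leave open how far each bond has come, and for that we need a convention: by bond order is meant the Wiberg bond order in the IAO basis, by charge the IAO charge, at B3LYP-D3(BJ)/def2-SVP on the data set's geometries. On the two bonds at nitrogen: at the transition state, N5-C6 is less advanced than N5-C2. In shares of the change, N5-C2 has made 56% of its change in bond order at the transition state, and N5-C6 has made 34% of its change in bond order. For the bond that C2 gives up, C3-C2 has made 46% of its change in bond order. On the two breaking bonds: the blind forecast that N5-C6 would be further along than C3-C2 at the transition state is one that the numbers lean against: they put C3-C2 ahead, though not by enough on every measure for a firm call. For the bond between C3 and C6 the calculation gives a bond order of 1.16 for C3-C6 at the transition state. Where does the saddle point stand between the two sides? The calculation says that on average the three forming and breaking bonds stand at 45% of their change in bond order, and this is a central transition state.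

Only now do we ask how high it sits, and we fix our terms: unless something else is named, an energy here is an electronic energy at B3LYP-D3/TZVP in the gas phase, and a barrier is counted from the reactant as the data set optimised it on its own. The RGD1 data set reports no path followed from this saddle point at a DFT level; it assigned the saddle point to this reaction with a trained classifier; the energies, at B3LYP-D3/TZVP, are the set's own, and the bond orders and charges are ours, at B3LYP-D3(BJ)/def2-SVP on the set's geometries. The calculation gives a 64.5 kcal/mol barrier in electronic energy at B3LYP-D3/TZVP in the gas phase (above the reactant as the data set optimised it on its own). On that height: the blind forecast of 50.0 kcal/mol for the barrier in electronic energy at B3LYP-D3/TZVP in the gas phase (above the reactant as the data set optimised it on its own) came out 14.5 kcal/mol too low. For the two sides against each other the calculation gives a -8.6 kcal/mol reaction energy in electronic energy at B3LYP-D3/TZVP in the gas phase (between the molecules of the two sides, each as the data set optimised it on its own). For the way back, closing the ring again, it gives a 73.1 kcal/mol reverse barrier in electronic energy at B3LYP-D3/TZVP in the gas phase (above the product as the data set optimised it on its own).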